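In the reaction as drawn, `C[c:9]1[n:1][n:2][n:4](-c2ccco2)[n:8]1>>C[C:9]#[N+:8][N-:4]c1ccco1.[N:1]#[N:2]`, a methyl group sits on C9 and a furan ring sits on N4, and these are the two substituents of the ring that reacts. As drawn, from left to right, this step is a loss of dinitrogen from a 2,5-disubstituted tetrazole to a nitrile imine. The reactant `C[c:9]1[n:1][n:2][n:4](-c2ccco2)[n:8]1` is built on a five-membered ring of four nitrogen atoms and one carbon atom. Read round the ring, the atoms run C9, N1, N2, N4, N8 and back to C9. C9 is the one ring carbon and carries the methyl group. N4 stands between N2 and N8 and carries the furan ring, attached through the furan carbon next to the furan oxygen. N1, N2 and N8 carry no substituent. The furan ring is itself five-membered, with four carbon atoms and one oxygen atom, and it is drawn alike on both sides of the arrow. The methyl group is likewise drawn alike on both sides. Two ring bonds break in this step: C9-N1 and N4-N2. These two bonds flank the adjacent pair N1 and N2, which leaves the ring as a unit of two atoms, while C9, N8 and N4 stay linked as an open chain. What is new appears in two products. N2-N1 is the triple bond of dinitrogen, `N#N`. In `C[C:9]#[N+:8][N-:4]c1ccco1`, C9-N8 is drawn as a triple bond, N8 bears a formal positive charge, and N4, still holding the furan ring, bears a formal negative charge. Barriers from the reactant at its lowest located minimum, in electronic energy, in the gas phase, on geometries optimised at B3LYP-D3(BJ)/def2-SVP. 40.2 kcal/mol at M06-2X/def2-TZVP, 41.4 kcal/mol at ωB97M-V/def2-TZVP: this step's barrier moves by +1.2 kcal/mol between the two. Among the 171 steps of its class computed alike the median move is +1.3 kcal/mol; between +0.7 kcal/mol and +1.8 kcal/mol lie eight of ten: this step lies inside that span. In eight of ten or more of these steps the class's median, added to the barrier at M06-2X/def2-TZVP, gave the barrier at ωB97M-V/def2-TZVP to within 0.6 kcal/mol: on a next step of the class computed alike allow for that much. On this step itself 40.2 kcal/mol with the median added gives 41.5 kcal/mol, 0.1 kcal/mol from the 41.4 kcal/mol at ωB97M-V/def2-TZVP: within that allowance; without the median added the miss is 1.2 kcal/mol; this step is itself among the 171 steps counted.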